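Four paths, one start. Every one of them begins from the same two molecules: the diene `F/[CH:9]=[CH:3]/[CH:4]=[CH2:6]` and the alkene `NC(=O)[CH:7]=[CH2:2]`. I read the labels. The diene runs C9, C3, C4, C6, with the fluorine on C9. The alkene has the amide group on C7, and C2 is its bare methylene end. Whatever the path, each end of the diene takes one alkene carbon. Two new bonds form and a ring closes. At the transition state the reacting atoms form a ring of six atoms, and the amide carbonyl is s-cis to the alkene bond C7-C2 on all four paths. The changes inside the old skeletons are shared as well. C4-C3 rises to a double bond. C6-C4 and C3-C9 each drop to a single bond. The alkene bond C7-C2 drops to a single bond too.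

Now the fork. There are two ways to pair the ends. On the meta paths, C6-C7 forms and C9-C2 forms. The new ring then holds C2 between the fluorine carbon and the amide carbon. On the ortho paths, C6-C2 forms and C9-C7 forms. Here the fluorine carbon and the amide carbon are bonded to each other. Each pairing goes by two names, exo and endo, with the same bonds made. That gives four products. Exo meta leads to `NC(=O)[C@H]1CC=C[C@H](F)C1`, and endo meta leads to `NC(=O)[C@@H]1CC=C[C@H](F)C1`. Endo ortho leads to `NC(=O)[C@@H]1CCC=C[C@@H]1F`, and exo ortho leads to `NC(=O)[C@H]1CCC=C[C@@H]1F`.

I have three questions. How far has each new bond come at each transition state? What barrier does each path have? Do the barriers separate the paths?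

I fix the yardstick for bonds: bond orders are Wiberg bond orders in the IAO basis, at B3LYP-D3(BJ)/def2-SVP. I start with the exo meta path. C6-C7 has made 29% of its change in bond order at the transition state of the exo meta path, and C9-C2 has made 40% of its change in bond order. On average the two forming bonds stand at 35% of their change in bond order.

Heights need a convention too: unless something else is named, an energy here is an electronic energy at ωB97M-V/def2-TZVP on geometries from B3LYP-D3(BJ)/def2-SVP in the gas phase, and a barrier is counted from the separated molecules. The exo meta path has a barrier on the exo meta path of 16.8 kcal/mol in electronic energy above the separated molecules at ωB97M-V/def2-TZVP//B3LYP-D3(BJ)/def2-SVP in the gas phase. Its closed ring comes with a reaction energy on the exo meta path of -49.5 kcal/mol in electronic energy between the separate, relaxed molecules of the two sides at ωB97M-V/def2-TZVP//B3LYP-D3(BJ)/def2-SVP in the gas phase.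

I move to the endo meta path. The bonds to watch stay the same. C6-C7 has made 29% of its change in bond order at the transition state of the endo meta path, and C9-C2 has made 39% of its change in bond order. On average the two forming bonds stand at 34% of their change in bond order. The calculation gives this path a barrier on the endo meta path of 17.7 kcal/mol in electronic energy above the separated molecules at ωB97M-V/def2-TZVP//B3LYP-D3(BJ)/def2-SVP in the gas phase. Its ring comes with a reaction energy on the endo meta path of -47.9 kcal/mol in electronic energy between the separate, relaxed molecules of the two sides at ωB97M-V/def2-TZVP//B3LYP-D3(BJ)/def2-SVP in the gas phase.

Now the other pairing, with its own two bonds. I take the endo ortho path. C6-C2 has made 41% of its change in bond order at the transition state of the endo ortho path, and C9-C7 has made 26% of its change in bond order. On average the two forming bonds stand at 33% of their change in bond order. This path shows a barrier on the endo ortho path of 16.4 kcal/mol in electronic energy above the separated molecules at ωB97M-V/def2-TZVP//B3LYP-D3(BJ)/def2-SVP in the gas phase. For its ring I note a reaction energy on the endo ortho path of -48.8 kcal/mol in electronic energy between the separate, relaxed molecules of the two sides at ωB97M-V/def2-TZVP//B3LYP-D3(BJ)/def2-SVP in the gas phase.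

The exo ortho path remains. C6-C2 has made 41% of its change in bond order at the transition state of the exo ortho path, and C9-C7 has made 26% of its change in bond order. On average the two forming bonds stand at 34% of their change in bond order. Here I have a barrier on the exo ortho path of 15.8 kcal/mol in electronic energy above the separated molecules at ωB97M-V/def2-TZVP//B3LYP-D3(BJ)/def2-SVP in the gas phase. The ring comes with a reaction energy on the exo ortho path of -49.8 kcal/mol in electronic energy between the separate, relaxed molecules of the two sides at ωB97M-V/def2-TZVP//B3LYP-D3(BJ)/def2-SVP in the gas phase.

Do the barriers separate the paths? I set them side by side. Across the four I read a range of 1.9 kcal/mol between the lowest and the highest value of the barrier in electronic energy above the separated molecules at ωB97M-V/def2-TZVP//B3LYP-D3(BJ)/def2-SVP in the gas phase in the series. I take the ortho pair now: the barrier in electronic energy above the separated molecules at ωB97M-V/def2-TZVP//B3LYP-D3(BJ)/def2-SVP in the gas phase of the endo ortho path and that of the exo ortho path lie 0.6 kcal/mol apart, which counts as about the same. The exo ortho path and the endo ortho path lie too close to name a winner. Next I set each ortho path against the exo meta path. The barrier in electronic energy above the separated molecules at ωB97M-V/def2-TZVP//B3LYP-D3(BJ)/def2-SVP in the gas phase on the exo ortho path, 15.8 kcal/mol, and that on the exo meta path, 16.8 kcal/mol, are about the same. The barrier in electronic energy above the separated molecules at ωB97M-V/def2-TZVP//B3LYP-D3(BJ)/def2-SVP in the gas phase on the exo meta path, 16.8 kcal/mol, and that on the endo ortho path, 16.4 kcal/mol, are about the same. One contrast is left: going from the endo meta path to the exo ortho path lowers the barrier in electronic energy above the separated molecules at ωB97M-V/def2-TZVP//B3LYP-D3(BJ)/def2-SVP in the gas phase by 1.9 kcal/mol, from 17.7 kcal/mol to 15.8 kcal/mol.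

I turn to the transition states themselves. Where do they stand on the way from the two molecules to the ring? The transition state is early in all four paths. How evenly do the two new bonds form on each path? In rising order of the synchronicity at the transition state: the endo ortho path, 0.77, and the exo ortho path, 0.78, about the same; the exo meta path, 0.84, and the endo meta path, 0.86, about the same.

Last I look at the four barriers once more, at the level of the geometries. The meta pair shows a barrier on the exo meta path of 10.4 kcal/mol in electronic energy above the separated molecules at B3LYP-D3(BJ)/def2-SVP in the gas phase and a barrier on the endo meta path of 11.2 kcal/mol in electronic energy above the separated molecules at B3LYP-D3(BJ)/def2-SVP in the gas phase. The ortho pair shows a barrier on the endo ortho path of 9.3 kcal/mol in electronic energy above the separated molecules at B3LYP-D3(BJ)/def2-SVP in the gas phase and a barrier on the exo ortho path of 9.0 kcal/mol in electronic energy above the separated molecules at B3LYP-D3(BJ)/def2-SVP in the gas phase.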